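In `COC(=O)O[C:8]1=[CH:6][O:7][C:4]1(C)C` the bond that has to go is O7-C4, and no new bond has to be made between atoms that were apart. The ring opens to `COC(=O)O[C:8]([CH:6]=[O:7])=[C:4](C)C`. On the way O7-C6 rises to a double bond, C8-C4 rises to a double bond and C6-C8 drops to a single bond, leaving an aldehyde carbon at C6, with C4 still carrying its two methyl groups. The partner reaction starts from `C[C:4]1(C)[O:7][CH:6]=[C:8]1C(=O)C(F)(F)F` and ends at `C[C:4](C)=[C:8](C(=O)C(F)(F)F)[CH:6]=[O:7]`, with the same atoms doing the same things.

What has been changed is the group on C8: the methoxycarbonyloxy member has it tied on through an oxygen, the trifluoroacetyl member through a carbonyl carbon. C8 keeps its three neighbours in both, and it stands next to the breaking bond: it is joined to C4, one end of O7-C4. C8-C4 and C6-C8 also meet at this atom. A chemist planning with these rings has three questions. Does swapping that group move the barrier, and by how much? How far has O7-C4 gone at the transition state in each member? Where does each step end?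

For the energies, note that energies are given in electronic energy at ωB97M-V/def2-TZVP//B3LYP-D3(BJ)/def2-SVP in the gas phase, unless something else is named, and a barrier is counted from the reactant at its lowest located minimum. Across the pair, from the trifluoroacetyl member to the methoxycarbonyloxy member the barrier in electronic energy above the reactant at its lowest located minimum at ωB97M-V/def2-TZVP//B3LYP-D3(BJ)/def2-SVP in the gas phase goes up by 4.6 kcal/mol, from 22.4 kcal/mol to 27.0 kcal/mol. Beside it stands a second pair of barriers: the barrier in electronic energy above the reactant at its lowest located minimum at B3LYP-D3(BJ)/def2-SVP in the gas phase for the methoxycarbonyloxy member, 23.9 kcal/mol, is higher than that for the trifluoroacetyl member, 18.9 kcal/mol.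

Now to each transition state, and to the one bond on the drawing that breaks. The bond orders are of Wiberg's kind, in the IAO basis, at B3LYP-D3(BJ)/def2-SVP. Take the distance itself: O7-C4 at the transition state of the methoxycarbonyloxy member, 2.08 Å, is shorter than that bond at the transition state of the trifluoroacetyl member, 2.14 Å. How much of its bond order has O7-C4 given up by then? The share of its change in bond order that O7-C4 has made at the transition state of the trifluoroacetyl member, 64%, is larger than that at the transition state of the methoxycarbonyloxy member, 54%. Placed along the path, the transition state of the methoxycarbonyloxy member is central, and the transition state of the trifluoroacetyl member is late.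

Where the step ends is the next thing to read. Both rings have opened by then, and in the calculation the reaction energy in electronic energy between the reactant and the product, each at its lowest located minimum at ωB97M-V/def2-TZVP//B3LYP-D3(BJ)/def2-SVP in the gas phase for the methoxycarbonyloxy member, -24.5 kcal/mol, is lower than that for the trifluoroacetyl member, -10.4 kcal/mol.

And the O7-C4 distance at the transition state, how does it go along with the barrier?

In this pair the lower barrier in electronic energy above the reactant at its lowest located minimum at ωB97M-V/def2-TZVP//B3LYP-D3(BJ)/def2-SVP in the gas phase goes with the longer O7-C4 distance at the transition state.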